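Student: How high is the barrier of this step, and what does its transition state look like: `O=[N+]([O-])c1cccc([C:9]#[N+:5][O-:2])c1.C[C:1]1=[CH:7]C1>>C[C@@:1]12C[C@@H:7]1[O:2][N:5]=[C:9]2c1cccc([N+](=O)[O-])c1`?

Tutor: Let us begin where the forecaster began. It could see the two structures, the bonds that change, the level and the medium, and it could see no number of the calculation. As drawn, from left to right, this step is a 1,3-dipolar cycloaddition of a nitrile oxide to an alkene. Partner A is `O=[N+]([O-])c1cccc([C:9]#[N+:5][O-:2])c1`, which bears O2, N5 and C9, and partner B is `C[C:1]1=[CH:7]C1`, which bears C1 and C7.

Begin with the drawing. In partner A the chain C9, N5, O2 hangs from a benzene ring that carries a nitro group in the meta position. In partner B the double bond C1-C7 lies in a ring of three carbons, and C1 carries a methyl group. Two bonds form, C9-C1 and O2-C7, and they close a ring of five atoms: C1, C9, N5, O2 and C7. C1-C7 drops to a single bond, C9-N5 drops from a triple to a double bond, and the three-membered ring stays in the product, fused to the new ring.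

The forecaster reasoned that the double bond of partner B would be eager to rehybridize. It expected the step to release energy readily and to be easy compared with an ordinary alkene. The forecaster argued that the nitro group would lower the orbitals of partner A. The ring and the methyl group should raise the highest occupied orbital of partner B, and that pairing should ease the barrier. The forecaster reasoned that the oxygen end would be slower to bond to C7. The methyl group on C1 should stretch C9-C1 somewhat. The two forming bonds were expected to be fairly similar in length, with the carbon-carbon bond the shorter. The forecaster concluded that the transition state should sit early, with long forming bonds.

Now to the calculation. The level is ωB97M-V/def2-TZVP//B3LYP-D3(BJ)/def2-SVP in the gas phase and the energies are given in enthalpy, unless something else is named; a barrier is counted from the separated molecules. Over the whole step the calculation gives a reaction energy in enthalpy between the separate, relaxed molecules of the two sides at ωB97M-V/def2-TZVP//B3LYP-D3(BJ)/def2-SVP in the gas phase that comes to -71.3 kcal/mol. Now the saddle point itself, split into its parts: the 14.5 kcal/mol of electronic energy to distort partner A, the 6.0 kcal/mol of electronic energy to distort partner B and the electronic interaction energy of -13.1 kcal/mol between them add up to the barrier of 7.4 kcal/mol in electronic energy above the separated molecules at B3LYP-D3(BJ)/def2-SVP in the gas phase. The electronic distortion energy of partner B at B3LYP-D3(BJ)/def2-SVP in the gas phase, 6.0 kcal/mol, is smaller than that of partner A, 14.5 kcal/mol. The height you asked about is a barrier in enthalpy above the separated molecules at ωB97M-V/def2-TZVP//B3LYP-D3(BJ)/def2-SVP in the gas phase that comes to 11.7 kcal/mol. The blind forecast of 9.0 kcal/mol for the barrier in enthalpy above the separated molecules at ωB97M-V/def2-TZVP//B3LYP-D3(BJ)/def2-SVP in the gas phase came out 2.7 kcal/mol too low.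

Turn now to the geometry of that saddle point. The optimised structure has a C9-C1 distance of 2.31 Å at the transition state, on the way to a C9-C1 distance of 1.50 Å at the product end of the path. The blind forecast of 2.20 Å for C9-C1 at the transition state came out 0.11 Å too short, which counts as a hit. At the oxygen end the calculation has an O2-C7 distance of 2.38 Å, and then an O2-C7 distance of 1.41 Å at the product end of the path. The blind forecast of 2.35 Å for O2-C7 at the transition state came out 0.03 Å too short, which counts as a hit.

How far have the bonds come? By bond order is meant the Wiberg bond order in the IAO basis, by charge the IAO charge, at B3LYP-D3(BJ)/def2-SVP. The bonds already present in the partners stand at a C9-N5 bond order of 2.09 at the transition state, a C1-C7 bond order of 1.65 and an N5-O2 bond order of 1.44. The bond order of C9-C1 at the transition state, 0.23, and that of O2-C7, 0.18, are about the same. Along the path the bonds change in one stage. C9-C1 stands at 22% of its change in bond order at the transition state, and O2-C7 stands at 19% of its change in bond order. The two forming bonds have made 20% of their change in bond order on average, with a synchronicity of 0.91 at the transition state. The blind forecast that the transition state would be early holds: this is an early transition state.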